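What does this step do to its atoms, and what barrier does it carry? Begin with the groups on the reacting atoms as they are drawn here: `C=C/[CH:9]=[CH:3]\[CH:8]=[CH:5]/[CH2:7]N(C)C>>C=C[CH2:9]/[CH:3]=[CH:8]\[CH:5]=[CH:7]\N(C)C`. The step drawn here, read from left to right, is a [1,5]-sigmatropic hydrogen shift.

C7 ends the chain: it carries the dimethylamino group, the hydrogen H7 and a second hydrogen, and no double bond touches it. C9 stands at the other end of the reacting stretch, where it carries one hydrogen and a vinyl group. That vinyl group lies outside the bonds that change. Each of C3, C8 and C5, between these two atoms, bears one hydrogen and no other group.

Now take the reactant as a whole. It is an open chain of seven carbons with three double bonds: the one in the vinyl group, then C9 doubly bonded to C3, then C8 doubly bonded to C5. A single bond links C3 to C8, and another links C5 to C7. Both inner double bonds are drawn cis, and neither molecule holds a ring.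

Next, the changes. H7 is the one atom that changes its place: the H7-C7 bond breaks and the H7-C9 bond forms. C7-C5 rises to a double bond, and C8-C3 rises to a double bond. C5-C8 drops to a single bond, and C3-C9 drops to a single bond.

What is new in the product is a methylene carbon at C9, which now bears the former H7, a second hydrogen, the vinyl group and C3, and a double bond at C7, which bears the dimethylamino group and one hydrogen.

Electronic energies in the gas phase, barriers from the reactant at its lowest located minimum; both levels on geometries from B3LYP-D3(BJ)/def2-SVP. Between M06-2X/def2-TZVP and ωB97M-V/def2-TZVP this step's barrier moves by -0.2 kcal/mol: from 37.6 kcal/mol to 37.4 kcal/mol. That move has a median of +0.2 kcal/mol in its class (502 steps computed alike) and runs from -0.4 kcal/mol to +1.0 kcal/mol in eight of ten: this step lies inside that span. Between M06-2X/def2-TZVP and ωB97M-V/def2-TZVP the class's median move is small, +0.2 kcal/mol: on a next step of this class computed alike it is the allowance that counts: 0.8 kcal/mol around the barrier at M06-2X/def2-TZVP with the median added, as in eight of ten or more of these steps. Tried on this step: 37.8 kcal/mol expected, 37.4 kcal/mol found at ωB97M-V/def2-TZVP: off by 0.4 kcal/mol, inside the allowance.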